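A: Look at `C1CCCCC1OC(N(C[CH:8]=[CH2:5])c1c(C)ncc(-c2cc3sc(nc3nc2)NC(C)=O)[c:7]1)=O>>c1c(-c2cnc(c3[c:7]2[CH2:5][CH:8]CN3C(=O)OC2CCCCC2)C)cc2c(nc(NC(=O)C)s2)n1`. C7 is the radical carbon of the pyridine ring. One neighbour of C7 bears the nitrogen, and the other bears the fused bicyclic group with the acetamido substituent. That nitrogen carries a cyclohexyl carbamate and an allyl chain, with C8 as the inner alkene carbon and C5 as the terminal one.

B: Which bonds change?

A: C5-C7 forms, and C5-C8 drops to a single bond. In the product, C8 carries the radical.

A: The change drawn is an attack of an aryl radical on an allyl group that makes a six-membered ring.

B: What would one expect from the structures alone?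

A: The forecaster reasoned that a reactive aryl radical should add to an unactivated alkene with very little intrinsic barrier. It expected an early transition state with a long forming bond. The forecaster thought the tether would make closure harder than an intermolecular addition. It expected the folding chain to freeze a few rotors and add a little to the free energy barrier. The remote acetamido and cyclohexyl groups should hardly matter.

B: Start with the geometry. What does the alkene look like in the reactant?

A: The reactant has a C5-C8 separation of 1.32 Å in the path's first minimum.

B: And the transition state?

A: The optimised structure shows C5-C7 of length 2.30 Å in the transition state, with a C5-C8 distance of 1.35 Å in the transition state. The forecast of 2.32 Å for C5-C7 is 0.02 Å longer than the calculated value.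

B: And the product?

A: In the calculation it has C5-C7 of length 1.51 Å in the path's last minimum, with a C5-C8 distance of 1.49 Å in the path's last minimum.

B: Now the energies. On what terms?

A: The measure is gas-phase free energy (low modes after Grimme, 298 K, 1 atm), from the reactant-side minimum. A neural network potential named OrbMol v2 gave energies and structures.

B: How high is the climb?

A: The step has a 5.4 kcal/mol barrier. The blind guess of 8.5 kcal/mol for the barrier lies 3.1 kcal/mol over the calculated value. The path was traced from a single initial conformer.

B: Where does the step finish?

A: The calculation arrives at a reaction energy that comes to -36.0 kcal/mol between the path's two minima. The potential was built to copy ωB97M-V/def2-TZVPD.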